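`CN(C)C(=O)[C:5]1([S@@:4](C)=[O:2])CCC[CH2:8]1>>CN(C)C(=O)[C:5]1=[CH:8]CCC1.C[S:4][OH:2]`

`C[S@:4](=[O:2])[C:5]1(C#N)CCC[CH2:8]1>>C[S:4][OH:2].N#C[C:5]1=[CH:8]CCC1`

Each of the two reactions drawn here, read from left to right, is a sulfoxide syn elimination.

The dimethylcarbamoyl member and the cyano member differ in one group, the one on C5: in the dimethylcarbamoyl member it is a carbonyl carbon bearing a dimethylamino group, and in the cyano member it is a carbon triply bonded to nitrogen. Each reactant is a cyclopentane with two groups on one ring carbon. Besides the group that is changed, C5 carries a methyl sulfoxide: sulfur S4 is bonded to C5, to a methyl group and to oxygen O2. C8 is the ring carbon next to C5, and H8 is one of its two hydrogens. In both reactions H8-O2 forms, H8-C8 breaks, C5-S4 breaks, S4-O2 drops to a single bond, and C8-C5 rises to a double bond. The changed group sits directly on C5, an atom that loses its bond to sulfur and becomes one end of the new double bond; none of the group's own bonds is among those that form or break. One product is a cyclopentene with its double bond between C5 and C8 and the changed group still on C5. The other, the same for both members, is methanesulfenic acid, in which S4 bears the methyl group and O2, and O2 bears the former H8.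

Gaps of 1.0 kcal/mol or less are left uncalled; the level and the medium stay the same throughout: B3LYP-D3(BJ)/def2-SVP, in the gas phase; no structure is optimised anew for the other kind of energy: geometries and harmonic frequencies are those of B3LYP-D3(BJ)/def2-SVP; the two barriers have the same kind of zero: the reactant at its lowest located minimum; the free energies are for 298.15 K, each molecule taken as an ideal gas at 1 atm.

For the dimethylcarbamoyl member the barrier in electronic energy is 20.7 kcal/mol, for the cyano member it is 17.1 kcal/mol, a gap of 3.6 kcal/mol with the cyano member as the lower.

The barriers in free energy are 16.3 kcal/mol for the dimethylcarbamoyl member and 13.2 kcal/mol for the cyano member: the two lie 3.1 kcal/mol apart, and the cyano member has the lower barrier.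

The dimethylcarbamoyl member's barrier moves by -4.4 kcal/mol from electronic energy to free energy, the cyano member's by -3.9 kcal/mol: the gap (the cyano member's barrier less the dimethylcarbamoyl member's) goes from -3.6 kcal/mol to -3.1 kcal/mol and so moves by 0.5 kcal/mol.

With 71 pairs of 85 reactions of this class counted, by size, the median move is 4.3 kcal/mol for a barrier and 0.6 kcal/mol for a gap, and eight gaps of ten move by 1.4 kcal/mol or less; 41 of the pairs have a gap that is called in electronic energy: in free energy the order is kept in 33 of these, turned round in none and too close to call in 8; the class's count takes in this pair too.

Should a further pair of this class come up, the gap in free energy is usually found within 1.4 kcal/mol of the gap in electronic energy; against a gap's 0.6 kcal/mol, a barrier's own median move is 4.3 kcal/mol: twice as much or more; these numbers are on the change of the kind of energy alone, not on how true the harmonic treatment is.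

For this pair the gap's move is 0.5 kcal/mol: within the 1.4 kcal/mol that covers eight cases of ten; and the order stands: the lower barrier is the cyano member's in electronic energy and in free energy.

How often such an estimate holds was counted on some computed cases of the class; for further cases it may hold less often.

Outside that comparison, on the same geometries, the more reliable ωB97M-V/def2-TZVP gives electronic barriers of 33.5 kcal/mol for the dimethylcarbamoyl member and 31.5 kcal/mol for the cyano member.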